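In `C/[N+:4]([CH2-:8])=[CH:1]/C.C[C:7]#[C:5]CO>>C[N:4]1[CH2:8][C:7](C)=[C:5](CO)[C@@H:1]1C`, methyl groups sit on C1 and on N4 of the nitrogen reactant, and C8 is an unsubstituted methylene end. Across the C1-N4 double bond, the methyl group on C1 stands trans to the one on N4. That reactant is neutral overall and carries separated formal charges, positive on N4 and negative on C8, with N4 joined to C8 by a single bond. The other reactant is a primary alcohol with an internal triple bond between C5 and C7: C7 bears a methyl group and C5 a hydroxymethyl group. Two bonds form as the molecules meet, C1-C5 at one end of the nitrogen reactant and C8-C7 at the other. C1-N4 drops to a single bond, and C5-C7 drops from a triple to a double bond. The product holds one new ring of five atoms. Within it, N4 is a neutral amine nitrogen and C1 is a stereocentre. 33 reactions that we have computed ourselves make up a card (the numbers of one class's reactions, counted together) of this reaction's class: each is, as drawn, a 1,3-dipolar cycloaddition of an azomethine ylide to an alkyne; these reactions all pair an azomethine ylide with ethyne or a disubstituted alkyne; where a reaction has more than one path, the card counts the one that takes the dipole in the form with the group on its substituted carbon end trans to its N-methyl group. Electronic energies throughout, at ωB97M-V/def2-TZVP//B3LYP-D3(BJ)/def2-SVP in the gas phase; barriers are measured from the separated molecules. On the card the middle eight tenths of the barriers run from -4.0 kcal/mol to 3.3 kcal/mol, around a median of 1.2 kcal/mol; a minus sign means a saddle point that lies below the separated molecules. The card checks itself: one member is left out and estimated by the median of the rest, and so each in turn; the mean miss is 2.0 kcal/mol, and for 58% of the members the estimate comes within two kcal/mol. The other members' median gives this reaction 1.1 kcal/mol. The barrier that the calculation finds for this reaction is 1.9 kcal/mol. This barrier lies inside the span in which eight of ten of the card's barriers lie. The estimate is 0.8 kcal/mol too low; this miss is smaller than the card's mean error, 2.0 kcal/mol. For the two forming bonds the card keeps two counts: one of the shorter and one of the longer in each reaction; at the saddle point, for the shorter forming bond (C8-C7 here) eight of ten of the card's reactions have 2.28 Å to 2.46 Å, the card estimates 2.37 Å, and the calculation gives 2.45 Å; for the longer forming bond (C1-C5 here) eight of ten of the card's reactions have 2.49 Å to 2.73 Å, the card estimates 2.56 Å, and the calculation gives 2.49 Å.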